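In `C=[C:4]=[O:6].C[Si](C)(C)[CH:1]=[C:8]=O>>C=[C:4]1[O:6][C:8](=O)[C@@H:1]1[Si](C)(C)C`, C1-C4 and C8-O6 are the two bonds to be made, and C1-C8 and C4-O6 are the two double bonds that have to open.

The step drawn here, read from left to right, is a [2+2] cycloaddition of two ketenes to a 4-alkylidene beta-lactone (the diketene type).

What are the two molecules? One is the unsubstituted ketene: a methylene end is double-bonded to C4, and C4 is double-bonded to O6. The other is a ketene with a trimethylsilyl group: C1 is double-bonded to C8, and C8 is double-bonded to an oxygen that carries no label.

What sits at the reacting atoms? C1 bears one hydrogen and the silicon of the trimethylsilyl group, and that silicon carries three methyl groups. C4 bears the methylene end. C8 bears the unlabelled oxygen. O6 has no substituent at all.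

Which bonds change, and how? C1-C4 forms, joining the substituted ketene carbon of one molecule to the carbon C4 of the other. C8-O6 forms, joining the carbon C8 to the oxygen of the unsubstituted ketene. C1-C8 drops to a single bond. C4-O6 drops to a single bond. Both molecules keep all their atoms, and each of those two pairs of atoms stays bonded.

What is new in the product? A four-membered ring runs through C1, C4, O6 and C8, with O6 as its one ring oxygen. C4 now bears an exocyclic methylene, C8 a carbonyl oxygen, and C1 is a stereocentre, drawn with one configuration, bearing its hydrogen and the trimethylsilyl group.

Both barriers are electronic energies in the gas phase, counted from the separated molecules, on geometries from B3LYP-D3(BJ)/def2-SVP.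

+1.3 kcal/mol: by so much this step's barrier moves from B3LYP-D3(BJ)/def2-SVP, 23.8 kcal/mol, to ωB97M-V/def2-TZVP, 25.1 kcal/mol. Of its class 266 steps are computed alike: for them that move has a median of +2.4 kcal/mol, and eight of ten lie between +0.7 kcal/mol and +3.4 kcal/mol: this step lies inside that span. The barrier at B3LYP-D3(BJ)/def2-SVP with the class's median added came within 1.7 kcal/mol of the barrier at ωB97M-V/def2-TZVP in eight of ten or more of these steps: allow for as much on a next step of the class. On this step itself 23.8 kcal/mol with the median added gives 26.2 kcal/mol, 1.1 kcal/mol from the 25.1 kcal/mol at ωB97M-V/def2-TZVP: within that allowance.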